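Start with what the forecaster could see, and what it could not. It could see the drawn reaction, `CC(C)(C)[CH2:1][C:5](=O)[CH:2]=[N+:6]=[N-:9]>>CC(C)(C)[CH2:1][CH:2]=[C:5]=O.[N:6]#[N:9]`, the list of bonds that change, and the level and medium of the calculation. It saw no computed number at all. You can read the same drawing yourself. The reactant `CC(C)(C)[CH2:1][C:5](=O)[CH:2]=[N+:6]=[N-:9]` carries a diazo group on C2, next to the carbonyl carbon C5, and the methylene carbon C1 hangs on the other side of C5 with a tert-butyl group attached to it. On the product side you find `CC(C)(C)[CH2:1][CH:2]=[C:5]=O` and `[N:6]#[N:9]`. What has to happen? C2-N6 breaks, C1-C5 breaks, and C1-C2 forms, so the methylene carbon moves from the carbonyl carbon to its neighbour while dinitrogen departs.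

How did the forecaster get from there to its guesses? The forecaster reasoned that dinitrogen leaves readily, so that C2-N6 should be strongly stretched at the transition state. The forecaster judged the primary alkyl group to be a weaker migrating group than aryl or hydrogen, so it expected C1-C5 to be stretched to a lesser degree. With one breaking bond advanced and the other trailing, the forecaster concluded that the transition state would be central overall. For the barrier, the forecaster argued that the reacting groups would have to line up for the shift and that the conjugation between diazo and carbonyl groups would be given up, and it expected both to cost energy.

Now to the optimised structures, bond by bond. Where does the carbon-nitrogen bond begin? The reactant has C2-N6 measuring 1.31 Å at the reactant end of the path. The saddle point shows C2-N6 measuring 2.22 Å at the transition state. The forecast of 2.05 Å for C2-N6 is 0.17 Å shorter than the calculated value. Turn next to the bond that holds the migrating carbon. It starts with C1-C5 measuring 1.52 Å at the reactant end of the path, and at the top of the path you find C1-C5 measuring 1.58 Å at the transition state. On this distance, the forecast of 1.75 Å for C1-C5 is 0.17 Å longer than the calculated value. The new bond is still open there, with C1-C2 measuring 2.21 Å.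

Lengths are one yardstick; how far has each bond come electronically? A word on definitions: the bond orders are of Wiberg's kind, in the IAO basis and the charges are IAO charges, at B3LYP-D3(BJ)/def2-SVP. By that count, C2-N6 has made 85% of its change in bond order at the transition state, while C1-C5 has made 16% of its change in bond order. For the bond being made, C1-C2 has made 17% of its change in bond order. What does the molecule do as it crosses the top? The saddle point has a single imaginary frequency of 245i cm-1, and of the stretching of the three forming and breaking bonds in the imaginary mode, C2-N6 makes up 75%. As for the sequence, along the path C2-N6 changes before C1-C2, and the path runs in one stage. Put the three bonds on one scale: on average the three forming and breaking bonds stand at 40% of their change in bond order at the transition state. That brings you to the place of the saddle point on the path: the blind forecast that the transition state would be central does not hold: the saddle point is early.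

Only the energies remain. The convention comes once: energies are given in free energy (low modes after Grimme, 1 atm) at PBE0-D3(BJ)/def2-TZVP//B3LYP-D3(BJ)/def2-SVP in the gas phase, unless something else is named, and a barrier is counted from the reactant at its lowest located minimum. What lies at the far end? Ketene and dinitrogen come out with a -37.3 kcal/mol reaction energy in free energy (low modes after Grimme, 1 atm) between the separate, relaxed molecules of the two sides at PBE0-D3(BJ)/def2-TZVP//B3LYP-D3(BJ)/def2-SVP in the gas phase. Does a surrounding medium matter to the climb? In the calculation, going from the gas phase to the SMD (solvation model based on density) continuum model of acetonitrile at B3LYP-D3(BJ)/def2-SVP, in electronic energy, moves the barrier, counted from the reactant at its lowest located minimum, by 0.0 kcal/mol, which counts as about the same. The climb itself comes out as a 38.2 kcal/mol barrier in free energy (low modes after Grimme, 1 atm) above the reactant at its lowest located minimum at PBE0-D3(BJ)/def2-TZVP//B3LYP-D3(BJ)/def2-SVP in the gas phase. The blind forecast of 29.0 kcal/mol for the barrier in free energy (low modes after Grimme, 1 atm) above the reactant at its lowest located minimum at PBE0-D3(BJ)/def2-TZVP//B3LYP-D3(BJ)/def2-SVP in the gas phase lies 9.2 kcal/mol under the calculated value. For steps of this kind the more reliable ωB97M-V/def2-TZVP puts the barrier about 9 kcal/mol lower than PBE0-D3(BJ)/def2-TZVP does. For steps of this kind ωB97M-V/def2-TZVP puts the reaction energy about 9 kcal/mol lower than PBE0-D3(BJ)/def2-TZVP does, which would make it about -46 kcal/mol in free energy for this step.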